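`[cH:3]1[cH:6][n:5][n:7][cH:1][n:4]1.CS[C:11](C)=[CH2:9]`

Two bonds have to be made, C6-C11 and C1-C9, and we write them into the reaction as drawn: `[cH:3]1[cH:6][n:5][n:7][cH:1][n:4]1.CS[C:11](C)=[CH2:9]>>CS[C@:11]1(C)[C@H:6]2[CH:3]=[N:4][C@H:1]([N:7]=[N:5]2)[CH2:9]1`. No bond breaks outright in this drawing, but several others change. C11-C9 drops to a single bond. Around the ring, C6-N5, N7-C1, C3-C6 and C1-N4 drop to single bonds, while N5-N7 and C3-N4 rise to double bonds.

As drawn, from left to right, this step is a Diels-Alder reaction of an azine with an alkene.

Let us read the two partners on the board. The ring of `[cH:3]1[cH:6][n:5][n:7][cH:1][n:4]1` has six atoms, three of them nitrogen. C6 and C1 are linked through N5 and N7 on one side and through C3 and N4 on the other. The partner `[CH2:9]=[C:11](C)SC` carries its double bond between C11 and C9. C9 is a methylene end, and C11 bears a methyl group and a methylthio group. The new bond C1-C9 joins the methylene end to the ring, and the new bond C6-C11 joins the substituted carbon to the ring. In `CS[C@@:11]1(C)[CH2:9][C@@H:1]2[N:4]=[CH:3][C@H:6]1[N:5]=[N:7]2` the carbons C11 and C9 span the two ring carbons C6 and C1, with N5 and N7 as a double-bonded pair on one side and C3 and N4 as a double-bonded pair on the other.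

Three things are open for us. Where on the path does the transition state lie? How high is it? And do C6-C11 and C1-C9 change together or one after the other?

We follow the two new contacts by length and by bond order. Bond orders are Wiberg bond orders in the IAO basis. Unless something else is named, an energy here is an electronic energy at B3LYP-D3(BJ)/def2-SVP in the gas phase, and a barrier is counted from the complex of the two partners.

We begin on the reactant side, at the two gaps between the partners, C6 to C11 and C1 to C9. 5% into the stretch of the path in which the bonds change, the electronic energy at B3LYP-D3(BJ)/def2-SVP in the gas phase stands at 11.5 kcal/mol above the complex of the two partners; C6-C11 is 2.78 Å long (bond order 0.04), C1-C9 is 2.46 Å long (0.08).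

Now we go to the top of the climb, the place our first two questions ask about. The transition state comes at 47% of the stretch of the path in which the bonds change, and judged by how far the bond changes have come, the transition state is central. The calculation puts the height of this saddle point at a barrier of 26.0 kcal/mol in electronic energy above the complex of the two partners at B3LYP-D3(BJ)/def2-SVP in the gas phase. Beside it we set a barrier of 28.6 kcal/mol in electronic energy above the complex of the two partners at ωB97M-V/def2-TZVP//B3LYP-D3(BJ)/def2-SVP in the gas phase.

That leaves the third question, and we take it first at the saddle point itself, comparing the two new bonds there. At the transition state, C1-C9 is further along than C6-C11. Next we mark on the board, for each new bond, the midpoint of its change along the stretch. C1-C9 is half changed at 45% of the stretch of the path in which the bonds change, and C6-C11 is half changed at 66% of that stretch. Over the whole path we then ask how the two changes relate. The path has a single stage, and along the path C6-C11 lags behind C1-C9.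

Now we turn to the close of the stretch and read the same two contacts again, each length beside its bond order. 100% into the stretch of the path in which the bonds change, the electronic energy at B3LYP-D3(BJ)/def2-SVP in the gas phase stands at 2.9 kcal/mol above the complex of the two partners; C6-C11 is 1.74 Å long (bond order 0.84), C1-C9 is 1.57 Å long (0.94). At 100% of that stretch the path is not yet at its end: the energy there lies 5.4 kcal/mol above the minimum at the product end of the path. The calculation gives a reaction energy of -2.5 kcal/mol in electronic energy between the minima at the two ends of the path at B3LYP-D3(BJ)/def2-SVP in the gas phase. With the geometries unchanged, a better level, ωB97M-V/def2-TZVP, gives this step a reaction energy of -8.5 kcal/mol.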